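`COC(=O)[CH:7]=[N+:1]=[N-:8].COC[C:3](C)=[S:2]`

Which atoms of the two molecules below bond to each other, what do those atoms carry, and how high is the barrier of this step? C7 carries an ester group and one hydrogen, and C3 carries a methyl group and a methoxymethyl group: `COC(=O)[CH:7]=[N+:1]=[N-:8].COC[C:3](C)=[S:2]>>COC[C@@:3]1(C)[N:8]=[N:1][C@@H:7](C(=O)OC)[S:2]1`. The step drawn here, read from left to right, is a 1,3-dipolar cycloaddition of a diazo compound to a thiocarbonyl group.

In the diazo ester, the carbonyl carbon of the ester group is bonded directly to C7. C7 is double-bonded to N1, and N1 is double-bonded to N8. N1 carries the formal positive charge and N8 the formal negative charge. N8 is the terminal atom of the chain and bears no other group.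

In the thioketone, C3 is double-bonded to S2 and has no hydrogen of its own. One methylene carbon stands between C3 and the ether oxygen of the methoxymethyl group. S2 is a terminal atom and bears no other group.

Two bonds form between the molecules. C7-S2 joins the diazo carbon to sulfur, and N8-C3 joins the terminal nitrogen to the thiocarbonyl carbon. C7-N1 drops to a single bond, and S2-C3 drops to a single bond. N1-N8 is drawn as a double bond on both sides of the arrow.

The product is a five-membered ring of S2, C7, N1, N8 and C3, drawn with no formal charges. C7 now bears S2 and N1 besides its hydrogen and ester group, and C3 bears S2 and N8 besides its methyl and methoxymethyl groups. Both carbons are drawn as stereocentres.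

Geometries from B3LYP-D3(BJ)/def2-SVP; on them electronic energies in the gas phase, barriers from the separated molecules. From B3LYP/def2-SVP to B3LYP-D3(BJ)/def2-SVP this step's barrier goes from 13.4 kcal/mol to 4.8 kcal/mol: by -8.6 kcal/mol. The class's own record, 30 steps computed alike: a median move of -7.7 kcal/mol, eight of ten from -9.2 kcal/mol to -6.3 kcal/mol: this step lies inside that span. For a next step of this class computed alike: add the class's median to the barrier at B3LYP/def2-SVP and allow for 1.5 kcal/mol: in eight of ten or more of these steps the sum lay that near the barrier at B3LYP-D3(BJ)/def2-SVP. This step's own sum, 5.7 kcal/mol, misses its barrier at B3LYP-D3(BJ)/def2-SVP by 0.9 kcal/mol: within the allowance; without the median added the miss is 8.6 kcal/mol; this step is one of the 30 steps counted.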